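`C[C:6]#[CH:3].C[BH:7]C`

Two bonds have to be made and one broken: C3-B7 and C6-H7 form, B7-H7 breaks, as drawn in `C[C:6]#[CH:3].C[BH:7]C>>C/[CH:6]=[CH:3]/[B:7](C)C`. As drawn, from left to right, this step is a hydroboration of an alkyne by a free monomeric borane, boron and hydrogen adding to one side over four centres. Read it the way you read any scheme on the board: what is attached to what, and what has to move. On the left, the alkyne `C[C:6]#[CH:3]` carries a methyl group on C6 and its one hydrogen on C3. The borane `C[BH:7]C` carries two methyl groups on B7, along with H7. On the right, `C/[CH:6]=[CH:3]/[B:7](C)C` has C3 joined to B7 and C6 joined to H7. So C3, the end with the hydrogen, takes the boron, and C6, the end with the methyl group, takes the hydrogen that comes over from B7. B7 holds three groups on both sides of the arrow: H7 goes, C3 comes in. The three methyl groups keep their places, one on C6 and two on B7. C3-C6 is drawn triple on the left and double on the right. The four atoms to keep an eye on are C3, C6, B7 and H7.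

The scheme leaves open where the top of the climb lies, how high it stands and how far the bonds have come there. Some ground rules for the numbers: unless something else is named, an energy here is an electronic energy at B3LYP-D3(BJ)/def2-SVP in the gas phase, and a barrier is counted from the complex of the two partners. For the bonds, the bond orders are of Wiberg's kind, in the IAO basis. Along the path the bonds change in one stage.

What do C3-B7 and C6-H7 look like at a point on the climb? 25% into the stretch of the path in which the bonds change, the electronic energy at B3LYP-D3(BJ)/def2-SVP in the gas phase stands at 4.7 kcal/mol above the complex of the two partners; C3-B7 is 1.83 Å long (bond order 0.47), C6-H7 is 2.02 Å long (0.06), B7-H7 is 1.23 Å long (0.84).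

Where does the transition state lie? The transition state lies at 32% of the stretch of the path in which the bonds change. And how high does it stand? The calculation gives a barrier of 5.2 kcal/mol in electronic energy above the complex of the two partners at B3LYP-D3(BJ)/def2-SVP in the gas phase. Beside it stands a barrier of 6.1 kcal/mol in electronic energy above the complex of the two partners at ωB97M-V/def2-TZVP//B3LYP-D3(BJ)/def2-SVP in the gas phase.

How far have the bonds come at that point? Judged by how far the bond changes have come at the transition state, 29% on average (under 40% early, over 60% late), the transition state is early; the per cent of the stretch says where it lies on the way, which is another measure.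

What becomes of H7 on the far side of the top, with B7 on one hand and C6 on the other? 74% into the stretch of the path in which the bonds change, the electronic energy at B3LYP-D3(BJ)/def2-SVP in the gas phase stands at 22.7 kcal/mol below the complex of the two partners; C3-B7 is 1.58 Å long (bond order 0.94), C6-H7 is 1.13 Å long (0.83), B7-H7 is 1.83 Å long (0.10).

Mind you, the point at 74% of that stretch is not the path's end: its energy stands 26.2 kcal/mol above the minimum at the product end of the path. The whole step carries a -48.9 kcal/mol reaction energy in electronic energy between the minima at the two ends of the path at B3LYP-D3(BJ)/def2-SVP in the gas phase.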